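In `C/[CH:3]=[N:8]\[C:9](N)(O)[NH:7]C>>C[CH:3](/[N:8]=[C:9](\N)O)[NH:7]C`, N7-C3 forms and C9-N7 breaks. A carbon-nitrogen bond forms, a carbon-nitrogen bond breaks, a carbon-nitrogen single bond becomes a double bond and a carbon-nitrogen double bond becomes a single bond: this step and the other members of its class, steps that start from one molecule, taken from a public data set and computed anew, share this pattern of bonds. The class takes in which changing bonds share an atom and leaves out all else in a structure; in size the members go up to 10 non-hydrogen atoms.

The reactant is an open-chain imine. Its imine carbon, C3, bears a methyl group and a hydrogen, and its imine nitrogen, N8, is bonded to C9. As drawn, C9 bears four heteroatoms and no hydrogen: N8, the nitrogen of an amino group, the oxygen of a hydroxyl group and N7. N7 is the nitrogen of a methylamino group, and it bears one hydrogen and one methyl group beside its bond to C9. Along the chain, N7 stands three bonds from C3, with C9 and N8 between them. In the same step, C3-N8 drops to a single bond and C9-N8 rises to a double bond. New in the product are a saturated C3, bonded to both N7 and N8, and a C9 with three neighbours: N8, the amino nitrogen and the hydroxyl oxygen. At the saddle point, the reacting atoms C3, N8, C9 and N7 form a ring of four atoms.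

In this class one molecule passes through the saddle point; level, geometries and harmonic frequencies: B3LYP-D3(BJ)/def2-SVP, gas phase; both barriers count from the minimum at the reactant end of the path. The energy that vibrations keep at absolute zero, the zero-point energy, differs between starting point and saddle point: that difference is added to the electronic barrier. A correction of -0.6 kcal/mol leads from this step's barrier of 45.6 kcal/mol in electronic energy to 45.0 kcal/mol with zero-point energy. Four in five of 99 counted steps of the class show a correction from -2.5 kcal/mol to -0.8 kcal/mol, median -1.6 kcal/mol; this step's correction lies over that range. For a further step of the class: its electronic barrier less 1.6 kcal/mol, margin 0.9 kcal/mol: enough in at least four of five counted steps. Tried on this step: 45.6 kcal/mol with 1.6 kcal/mol taken off comes to 44.0 kcal/mol; the calculation gives 45.0 kcal/mol: 1.0 kcal/mol off, outside the margin.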